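In `CCC[C:4]#[N+:2][S-:5].c1csc([CH:9]=[CH2:6])c1>>CCC[C:4]1=[N:2][S:5][CH2:6][C@@H:9]1c1cccs1`, a propyl group sits on C4 of `CCC[C:4]#[N+:2][S-:5]`, joined through its methylene end. N2 stands between C4 and S5 and bears the formal positive charge; S5 is the terminal atom, with the formal negative charge and no substituent. In the partner `[CH2:6]=[CH:9]c1cccs1`, C9 carries one hydrogen and a thiophene ring, attached through the ring carbon next to the ring sulfur, and C6 is the unsubstituted methylene end of the carbon-carbon double bond. The thiophene ring has five members, one sulfur and four carbons. The step drawn here, read from left to right, is a 1,3-dipolar cycloaddition of a nitrile sulfide to an alkene.

The two ends of the three-atom chain are C4 and S5, and the two ends of the alkene are C9 and C6. Two bonds form in the step. C4-C9 joins the carbon that bears the propyl group to the carbon that bears the thiophene ring. S5-C6 joins the terminal sulfur to the methylene carbon. C4-N2 is a triple bond as drawn in the nitrile sulfide and a double bond as drawn in the product, and C9-C6 drops to a single bond. No atom leaves and no hydrogen moves, so the product `CCC[C:4]1=[N:2][S:5][CH2:6][C@@H:9]1c1cccs1` holds every atom of both partners, and its formal charges are gone. Its new ring has five members: one sulfur, one nitrogen and three carbons. Read round that ring, the sequence is C4, N2, S5, C6, C9 and back to C4. In the product, C4 keeps the propyl group, and C6 is a methylene group between S5 and C9. C9 keeps its hydrogen and the thiophene ring and is drawn as a stereocentre with a defined configuration. The propyl group and the thiophene ring therefore end on neighbouring ring carbons, and the sulfur of the new ring is bonded to the unsubstituted carbon. No bond of the thiophene ring changes as drawn.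

How far a bond has come means the share that it has made of its change in Wiberg bond order between the path's two ends; energies are electronic, at B3LYP-D3(BJ)/def2-SVP, in the gas phase, counted from the complex of the two partners. 11.5 kcal/mol is the barrier, -30.8 kcal/mol the reaction energy. The saddle point in numbers: C4-C9 2.26 Å (bond order 0.28) and S5-C6 2.58 Å (bond order 0.34). On the mean the two forming bonds have come 32% of their way at the saddle point; the 410 steps of its class computed alike show a median of 27%, eight of ten between 22% and 32%: this step lies at the upper edge of that span, within a point of its end. Up to a reaction energy of -33.6 kcal/mol, their median, these steps make up the more downhill half, with saddle points at a median of 26%; the other half at 29%: in this class the bonds have come less far at the saddle points of the more downhill steps; this step is of the less downhill half. Three classes computed alike, in the order of their median reaction energies, each with that median and with the median of how far the bonds have come at its saddle points: this step's class, 410 steps: -33.6 kcal/mol, 27%; a four-electron ring opening of a 2H-oxete, 209 steps: -27.6 kcal/mol, 48%; a loss of dihydrogen from a five-membered ring (a 1,4-elimination across the ring), 128 steps: +10.1 kcal/mol, 47%. In this step's class the bonds have come within 5 points of the class's median in eight of ten or more of the steps: so much to allow for on a next step of the class; less far the more downhill that next step is. This step's reaction energy is better taken from ωB97M-V/def2-TZVP, which on the same geometries gives -40.3 kcal/mol. At ωB97M-V/def2-TZVP the median reaction energy for this step's class would be about -44 kcal/mol in place of -33.6 kcal/mol.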